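Notes to self on this cycloaddition. What the forecaster could see: the two structures, the bonds that change, the level, the medium. What it could not see: any number from the calculation.

The step as drawn: `[CH2:2]=[O+:4][O-:7].Cc1ccc([CH:3]=[CH2:1])cc1>>Cc1ccc([C@H:3]2[CH2:2][O:4][O:7][CH2:1]2)cc1`.

As drawn, from left to right, this step is a 1,3-dipolar cycloaddition of a carbonyl oxide to an alkene.

Partner A is `[CH2:2]=[O+:4][O-:7]`, which bears C2, O4 and O7, and partner B is `[CH2:1]=[CH:3]c1ccc(C)cc1`, which bears C1 and C3.

Reading the drawing first. C3 carries the aryl ring, and C1 is the terminal methylene carbon. C2-C3 forms and O7-C1 forms, so two new bonds close the ring. C2-O4 drops to a single bond, and C3-C1 drops to a single bond. The product carries a five-membered ring with two adjacent oxygens.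

Now the forecast, from those structures alone. The forecaster reasoned that the two new bonds would release a great deal of energy. An early transition state should come with that, both new bonds still long. The forecaster expected O7-C1 to be clearly shorter than C2-C3 at the saddle point. It reasoned that positive charge would build on C3 as O7 approached C1. It thought that the aryl ring would stabilise that charge and that C3 would close onto C2 only later. It expected C2-C3 to stay very long. The forecaster judged the dipole very reactive and the alkene activated; it expected a low barrier above the separated molecules.

Now the calculation, item by item, starting from the geometry. How long is the carbon-carbon contact at the saddle point? The optimised structure has C2-C3 at 2.45 Å at the transition state. The forecast of 2.45 Å for C2-C3 came out exactly right, which counts as a hit. And the carbon-oxygen contact? Here the calculation places O7-C1 at 2.37 Å. The forecast of 2.10 Å for O7-C1 came out 0.27 Å too short. For reference, the path ends with C2-C3 at 1.55 Å at the product end of the path and O7-C1 at 1.42 Å.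

Next, what it costs to reach that geometry. Unless something else is named, an energy here is an electronic energy at B3LYP-D3(BJ)/def2-TZVP on geometries from B3LYP-D3(BJ)/def2-SVP in the gas phase, and a barrier is counted from the separated molecules. On the deformation of the two molecules, the electronic distortion energy of partner B at B3LYP-D3(BJ)/def2-SVP in the gas phase, 1.8 kcal/mol, is smaller than that of partner A, 3.4 kcal/mol. Between the two stands an electronic interaction energy of -12.0 kcal/mol between the two distorted partners at the transition state at B3LYP-D3(BJ)/def2-SVP in the gas phase. Which orbital pair matters here? The calculation places the HOMO of partner B at -6.1 eV at B3LYP-D3(BJ)/def2-SVP and the LUMO of partner A at -2.6 eV at B3LYP-D3(BJ)/def2-SVP. Of the two possible pairings, the gap from the HOMO of partner B to the LUMO of partner A at B3LYP-D3(BJ)/def2-SVP, 3.5 eV, is smaller than the gap from the HOMO of partner A to the LUMO of partner B at B3LYP-D3(BJ)/def2-SVP, 5.7 eV.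

Then the height of the saddle point, with two counts to keep apart. Starting from the bound pair, the climb comes out as a 2.8 kcal/mol barrier in electronic energy above the complex of the two partners at B3LYP-D3(BJ)/def2-TZVP//B3LYP-D3(BJ)/def2-SVP in the gas phase. The count from the other starting point is a -3.8 kcal/mol barrier in electronic energy above the separated molecules at B3LYP-D3(BJ)/def2-TZVP//B3LYP-D3(BJ)/def2-SVP in the gas phase. The blind forecast of 7.0 kcal/mol for the barrier in electronic energy above the separated molecules at B3LYP-D3(BJ)/def2-TZVP//B3LYP-D3(BJ)/def2-SVP in the gas phase came out 10.8 kcal/mol too high.

Counted from the separated molecules this barrier is negative: the two first bind to a complex 6.6 kcal/mol below them, and the saddle point still lies below where they started.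

Over the whole step, the computed balance is a -58.1 kcal/mol reaction energy in electronic energy between the separate, relaxed molecules of the two sides at B3LYP-D3(BJ)/def2-TZVP//B3LYP-D3(BJ)/def2-SVP in the gas phase.

Last question: how far have the bonds come at the saddle point? By bond order is meant the Wiberg bond order in the IAO basis, by charge the IAO charge, at B3LYP-D3(BJ)/def2-SVP. Where does the charge go? Partner B has given up 0.05 e of charge at the transition state, and partner A has taken up 0.05 e of charge at the transition state. The forming bonds show a bond order of 0.20 for C2-C3 at the transition state and a bond order of 0.20 for O7-C1. Beside them stand a bond order of 1.43 for C2-O4 and a bond order of 1.67 for C3-C1. On average the two forming bonds stand at 20% of their change in bond order. The calculation adds a synchronicity of 0.99 at the transition state. On the position of the saddle point along the path, the blind forecast that the transition state would be early holds: this is an early transition state. B3LYP-D3(BJ)/def2-TZVP puts this step's reaction energy too high: on the same geometries ωB97M-V/def2-TZVP gives -69.0 kcal/mol.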